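`C[Si](C)(C)C/[N:3]=[CH:8]/[O:4][C:1](C)=O>>C[Si](C)(C)C[N:3]([C:1](C)=O)[CH:8]=[O:4]`

`CC(C)/[N:3]=[CH:8]/[O:4][C:1](C)=O>>CC(C)[N:3]([C:1](C)=O)[CH:8]=[O:4]`

The two reactions shown share their class: either one, taken from left to right as drawn, is a Mumm rearrangement.

The two reactions differ in a single group: a (trimethylsilyl)methyl group in the (trimethylsilyl)methyl member, an isopropyl group in the isopropyl member. Reading the left-hand side of either reaction along the chain, an acetyl group is tied through its carbonyl carbon C1 to the oxygen O4, O4 is bonded to C8, which carries one hydrogen, and C8 is double-bonded to the nitrogen N3. The right-hand side is a different arrangement of the same atoms: N3 now carries the acetyl group and a formyl group, whose carbon is C8 and whose carbonyl oxygen is O4. Reading across, both members make the same changes. The right-hand side has the new bond N3-C1, and O4-C1 is lost. C8-O4 rises to a double bond, and C8-N3 drops to a single bond. The changed group stands directly on N3 on both sides, and N3 is an atom whose bonds change. In the (trimethylsilyl)methyl member, a methylene carbon joins the group to N3, and the silicon stands two bonds from N3. In the isopropyl member, N3 is bonded to a carbon that bears two methyl groups.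

At neither level is a structure relaxed again: reactants and products stand as optimised at B3LYP-D3(BJ)/def2-SVP; reaction energies are ranked with their signs, the more negative being the lower, and not ranked at 1.0 kcal/mol or less apart; a reaction energy is, for both members, the difference between the reactant and the product, each at its lowest located minimum, left-hand side subtracted from right-hand side; gas phase and electronic energy are common to the four reaction energies.

At B3LYP/def2-SVP the (trimethylsilyl)methyl member shows a reaction energy of -16.2 kcal/mol, the isopropyl member one of -13.3 kcal/mol; the (trimethylsilyl)methyl member's reaction energy is the lower of the two, by 2.9 kcal/mol.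

The reaction energies at B3LYP-D3(BJ)/def2-SVP are -18.8 kcal/mol (the (trimethylsilyl)methyl member) and -16.6 kcal/mol (the isopropyl member): the (trimethylsilyl)methyl member is lower in reaction energy by 2.2 kcal/mol.

The isopropyl member's reaction energy less the (trimethylsilyl)methyl member's equals the energy of an exchange on paper, in which the isopropyl member's reaction runs forwards and the (trimethylsilyl)methyl member's backwards.

From B3LYP/def2-SVP to B3LYP-D3(BJ)/def2-SVP, -2.6 kcal/mol is the shift of the (trimethylsilyl)methyl member's reaction energy and -3.3 kcal/mol that of the isopropyl member's; the difference was +2.9 kcal/mol and becomes +2.2 kcal/mol: a change of 0.7 kcal/mol.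

For this class the count runs over 141 pairs, which draw on 117 reactions: this change of level shifts a reaction energy by 2.5 kcal/mol and the difference within a pair by 0.8 kcal/mol, median sizes; in eight pairs out of ten the difference changes by at most 1.5 kcal/mol; 108 pairs can be ranked at B3LYP/def2-SVP, and at B3LYP-D3(BJ)/def2-SVP the ranking is unchanged in 97, reversed in none and lost, as too close, in 11; this pair is one of the pairs counted for the class.

Given a further pair from this class, carry the difference at B3LYP/def2-SVP over unchanged; eight times out of ten the difference at B3LYP-D3(BJ)/def2-SVP lies within 1.5 kcal/mol of that; the ranking is kept in 97 of 108 ranked pairs; one reaction energy alone shifts by 2.5 kcal/mol in the median, at least double the 0.8 kcal/mol of a difference; what is measured is the change of level, not the error of either level.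

Carried over unchanged, this pair's difference would be off by 0.7 kcal/mol, within the 1.5 kcal/mol allowed; the ranking is the same both times: the (trimethylsilyl)methyl member lies lower at B3LYP/def2-SVP and at B3LYP-D3(BJ)/def2-SVP.

How often such an estimate holds was counted on some computed cases of the class; for further cases it may hold less often.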